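Let us write the reaction on the board and mark what has to be made: `COC[C:3]#[N+:9][S-:7].C[C:1](c1c(F)c(F)c(F)c(F)c1F)=[O:6]>>COC[C:3]1=[N:9][S:7][C@:1](C)(c2c(F)c(F)c(F)c(F)c2F)[O:6]1`. Two bonds have to form, C3-O6 and S7-C1, and no bond is lost outright. O6-C1 drops to a single bond. C3-N9 is drawn triple on the left and double on the right. Each product as drawn holds a five-membered ring with one oxygen, one sulfur, one nitrogen and two carbons.

Let us look at the two partners in turn. The ketone `C[C:1](=[O:6])c1c(F)c(F)c(F)c(F)c1F` stays the same in all four members: C1 carries a methyl group and a pentafluorophenyl ring, and O6 is its carbonyl oxygen. In the other partner, C3 is triply bonded to N9, which bears a formal plus charge, and S7 at the end of the chain bears a formal minus charge. What we vary is the group on C3, and we draw the four partners one under the other: `COCC#[N+][S-]`, `N#CCC#[N+][S-]`, `FC(F)C#[N+][S-]`, `FC(F)(F)C#[N+][S-]`.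

The methoxymethyl and cyanomethyl groups reach C3 through a methylene carbon, with the oxygen or the cyano group bonded to that methylene. The difluoromethyl and trifluoromethyl groups carry their fluorines on the very carbon bonded to C3, two in one case and three in the other. That gives us two pairs as drawn, and in both the change sits right next to C3, the carbon that takes up O6. What do the four climbs come to, and which other quantity moves with them?

Before any energy goes on the board, we agree on one convention: unless the sentence names something else, read every energy as electronic energy at ωB97M-V/def2-TZVP on geometries from B3LYP-D3(BJ)/def2-SVP in the gas phase and every barrier as measured from the separated molecules. For the group with the ether oxygen, the calculation arrives at a barrier for the methoxymethyl member of 3.3 kcal/mol in electronic energy above the separated molecules at ωB97M-V/def2-TZVP//B3LYP-D3(BJ)/def2-SVP in the gas phase. Beside it we set another pair: the barrier in electronic energy above the separated molecules at ωB97M-V/def2-TZVP//B3LYP-D3(BJ)/def2-SVP in the gas phase for the difluoromethyl member, 4.2 kcal/mol, is higher than that for the cyanomethyl member, 2.3 kcal/mol. The trifluoromethyl group then brings a barrier for the trifluoromethyl member of 4.9 kcal/mol in electronic energy above the separated molecules at ωB97M-V/def2-TZVP//B3LYP-D3(BJ)/def2-SVP in the gas phase. All four together span a range of 2.6 kcal/mol between the lowest and the highest value of the barrier in electronic energy above the separated molecules at ωB97M-V/def2-TZVP//B3LYP-D3(BJ)/def2-SVP in the gas phase in the series.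

How far have the two new bonds come at the saddle point, and do they keep one pace? We fix our terms here: the bond orders are of Wiberg's kind, in the IAO basis and the charges are IAO charges, at B3LYP-D3(BJ)/def2-SVP. Across the series, the transition state is early in all four members. Let us take the members one at a time. C3-O6 stands at 34% of its change in bond order at the transition state of the methoxymethyl member, and S7-C1 stands at 38% of its change in bond order. C3-O6 and S7-C1 are about equally far along at the transition state of the difluoromethyl member. C3-O6 stands at 33% of its change in bond order at the transition state of the trifluoromethyl member, and S7-C1 stands at 28% of its change in bond order.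

Now we try one quantity at a time against the climbs. Does the reaction energy go along with the barrier? We write the four values in a column. In rising order of the reaction energy in electronic energy between the separate, relaxed molecules of the two sides at ωB97M-V/def2-TZVP//B3LYP-D3(BJ)/def2-SVP in the gas phase: the trifluoromethyl member, -43.9 kcal/mol, and the cyanomethyl member, -43.3 kcal/mol, and the difluoromethyl member, -43.0 kcal/mol, about the same; the methoxymethyl member, -37.9 kcal/mol.

Next comes the geometry of the saddle point, and we pick the bond between S7 and C1. How long is it in each member? In rising order of the length of S7-C1 at the transition state: the methoxymethyl member, 2.58 Å; the cyanomethyl member, 2.66 Å; the difluoromethyl member, 2.70 Å; the trifluoromethyl member, 2.80 Å. Does the barrier go along with this distance? Among the four members, in every pair that differs in both, except that of the methoxymethyl and cyanomethyl members, the lower barrier in electronic energy above the separated molecules at ωB97M-V/def2-TZVP//B3LYP-D3(BJ)/def2-SVP in the gas phase goes with the shorter S7-C1 distance at the transition state.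

Now the carbon that takes up O6, and its charge. In rising order of the charge on C3 at the transition state: the trifluoromethyl member, 0.17 e; the difluoromethyl member, 0.20 e; the methoxymethyl member, 0.23 e; the cyanomethyl member, 0.26 e. Does the barrier go along with the charge on C3? Among the four members, in every pair that differs in both, the lower barrier in electronic energy above the separated molecules at ωB97M-V/def2-TZVP//B3LYP-D3(BJ)/def2-SVP in the gas phase goes with the more positive charge on C3 at the transition state.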